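Start with what the forecaster had in front of it: two drawn structures, the product, the list of bonds that change, the level of theory and the medium. It had no energy, no length and no charge from the calculation. You are in the same seat for the next few minutes.

As drawn, from left to right, this step is an addition of a singlet carbene to an alkyne (a cyclopropene forms).

Here partner A is `[Cl:3][C:4][Cl:9]`, which bears Cl3, C4 and Cl9, and partner B is `[CH:2]#[C:8]CC#N`, which bears C2 and C8. Read the drawing with me. C4 is the carbene carbon, with Cl3 and Cl9 attached. C2 is the terminal carbon of the triple bond and carries the hydrogen. C8 is the inner carbon and carries a methylene group, which in turn carries the cyano group. C4-C2 and C4-C8 are the two new bonds, and C2-C8 drops to a double bond.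

What did the forecaster make of this? The forecaster reasoned that the carbene would act as an electrophile. It reasoned that positive charge would gather on C8 as the more substituted carbon, and that bonding to that carbon would trail. The forecaster concluded that the carbene would lean toward C2, with C4-C2 distinctly shorter than C4-C8 at the transition state.

And the barrier? The forecaster argued that a triple bond would be a poorer partner for a carbene than a double bond. The cyano group was thought to withdraw electrons inductively and to make the triple bond a poorer donor. The forecaster expected that to raise the barrier, and it expected the reactivity of the carbene to keep the climb within bounds.

What of the look of the transition state? The forecaster assumed a strongly exothermic step and a highly reactive carbene. It concluded that the transition state would resemble the reactants and be early.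

Now turn to the calculation. Barriers are counted from the separated molecules; unless something else is named they are given in electronic energy, in the gas phase, at ωB97X-D/def2-TZVP//B3LYP-D3(BJ)/def2-SVP.

What does the step deliver overall? Its balance is a -68.3 kcal/mol reaction energy in electronic energy between the separate, relaxed molecules of the two sides at ωB97X-D/def2-TZVP//B3LYP-D3(BJ)/def2-SVP in the gas phase.

How high is the barrier? Two energies answer that. The first is a barrier in electronic energy above the separated molecules at ωB97M-V/def2-TZVP//B3LYP-D3(BJ)/def2-SVP in the gas phase that comes to 4.1 kcal/mol. The second is a barrier in electronic energy above the separated molecules at ωB97X-D/def2-TZVP//B3LYP-D3(BJ)/def2-SVP in the gas phase that comes to 4.7 kcal/mol. The blind forecast of 11.0 kcal/mol for the barrier in electronic energy above the separated molecules at ωB97X-D/def2-TZVP//B3LYP-D3(BJ)/def2-SVP in the gas phase was 6.3 kcal/mol too high.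

Next, take the geometry of the saddle point, one new bond at a time. The optimised structure has C4-C2 at 2.64 Å at the transition state. The forecast of 2.15 Å for C4-C2 was 0.49 Å too short. For the other new bond, the same structure has C4-C8 at 2.13 Å. The forecast of 2.45 Å for C4-C8 was 0.32 Å too long. Put the two side by side and you get this: C4-C2 at the transition state, 2.64 Å, is longer than C4-C8, 2.13 Å. The finished ring then has C4-C2 at 1.46 Å at the product end of the path and C4-C8 at 1.46 Å.

What does it cost to bring the partners into this shape? Here the electronic distortion energy of partner A at B3LYP-D3(BJ)/def2-SVP in the gas phase, 0.2 kcal/mol, is smaller than that of partner B, 3.4 kcal/mol. Against that cost stands an electronic interaction energy of -4.9 kcal/mol between the two distorted partners at the transition state at B3LYP-D3(BJ)/def2-SVP in the gas phase.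

Which pair of orbitals do you look at? Compare the two gaps: the gap from the HOMO of partner A to the LUMO of partner B at B3LYP-D3(BJ)/def2-SVP, 7.1 eV, is larger than the gap from the HOMO of partner B to the LUMO of partner A at B3LYP-D3(BJ)/def2-SVP, 4.7 eV.

Before we go on to electrons and bonds, fix the terms. By bond order is meant the Wiberg bond order in the IAO basis, by charge the IAO charge, at B3LYP-D3(BJ)/def2-SVP.

Charge passes between the partners in this step. In the calculation, partner A has taken up 0.12 e of charge at the transition state, and partner B has given up 0.12 e of charge at the transition state.

Now look at the bonds themselves. The bond order of C4-C2 at the transition state, 0.26, and that of C4-C8, 0.30, are about the same. The triple bond at this point shows a C2-C8 bond order of 2.58 at the transition state. The two bonds to chlorine show a Cl3-C4 bond order of 1.21 and a C4-Cl9 bond order of 1.21.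

How far along the way are the new bonds, then? C4-C2 has covered 24% of the way to its product bond order, and C4-C8 has covered 28% of the way to its product bond order. The pair comes with a synchronicity of 0.93 at the transition state. On average the two forming bonds stand at 26% of their change in bond order at the transition state. The blind forecast that the transition state would be early holds: this is an early transition state.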